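Bonds to make and break in `CC(C)(C)/[CH:2]=[CH:9]\[CH2:3][N:5]=[N+:7]=[N-:1]>>CC(C)(C)[C@H:2]([CH:9]=[CH2:3])[N:1]=[N+:7]=[N-:5]`: N1-C2 forms, N5-C3 breaks. As drawn, from left to right, this step is a [3,3]-sigmatropic shift of an allylic azide (Winstein rearrangement).

Left side, for my own reference: an open-chain azide. C3 is a methylene group, tied to the azide chain through N5 and to C9 by a single bond. C9 and C2 share the double bond, each carrying one hydrogen, and it's drawn with C3 and the tert-butyl group on the same side. The tert-butyl group hangs on C2. Along the chain N5, N7, N1, the formal plus charge is on N7 and the formal minus charge is on the terminal atom, N1.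

Right side: another allylic azide, but now the chain is tied to carbon through N1, and N5 is the terminal atom with the formal minus charge. C3-C9 rises to a double bond, and C9-C2 drops to a single bond. That leaves C3 as a methylene end of a vinyl group. C2 carries four different substituents: N1, a hydrogen, the tert-butyl group and C9. It's a stereocentre, drawn with one definite configuration, whereas the left side has none.

The geometries come from B3LYP-D3(BJ)/def2-SVP and stay the same at both levels; each reaction energy is taken between the reactant and the product, each at its lowest located minimum; electronic energies in the gas phase are used throughout. At M06-2X/def2-TZVP this step's reaction energy is -4.2 kcal/mol; at ωB97M-V/def2-TZVP it is -4.3 kcal/mol; that is a shift of -0.1 kcal/mol. For this class (108 counted steps), the same change of level shifts the reaction energy by -0.7 kcal/mol in the median, by -1.0 kcal/mol to -0.1 kcal/mol in eight of ten; this step, one of those counted, lies at the upper end of that span. On a further step of the class, take 0.7 kcal/mol off its reaction energy at M06-2X/def2-TZVP to estimate the one at ωB97M-V/def2-TZVP; the margin is 0.6 kcal/mol, that span's farthest reach from its median; it is the shift's spread that the margin measures: how near either level comes to the true value is another matter. Applied to this step, the rule turns -4.2 kcal/mol into -4.9 kcal/mol (less 0.7 kcal/mol), against -4.3 kcal/mol at ωB97M-V/def2-TZVP, a gap of 0.6 kcal/mol, inside the margin.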